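Which of the two new bonds moves first when these two molecules join into a ring? The step as drawn: `FC(F)(F)[C:4]#[N+:1][S-:8].C/[CH:2]=[N:3]/c1ccc(F)cc1>>C[C@H:2]1[C:4](C(F)(F)F)=[N:1][S:8][N:3]1c1ccc(F)cc1`. As drawn, from left to right, this step is a 1,3-dipolar cycloaddition of a nitrile sulfide to an imine. This way round is computed here as a rival to the other one; whether partners of these two kinds take it in an experiment is not said here. Sorting out the atoms, partner A is `FC(F)(F)[C:4]#[N+:1][S-:8]`, which bears N1, C4 and S8, and partner B is `C/[CH:2]=[N:3]/c1ccc(F)cc1`, which bears C2 and N3.

Two bonds form, C4-C2 and S8-N3. The product holds a five-membered ring. Going round it from C2, the atoms are C4, N1, S8 and N3. C4 carries the trifluoromethyl group, C2 a methyl group and N3 a fluorophenyl ring. C2-N3 drops to a single bond. C4-N1 is drawn triple on the left and double on the right. Does C4-C2 get going ahead of S8-N3, or do the two move as a pair? Which partner hands over electrons? How much does the bending of each partner cost?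

Start with the geometry. The optimised transition state has 2.10 Å for C4-C2 and 2.79 Å for S8-N3 at the transition state. The finished ring has a C4-C2 distance of 1.54 Å at the product end of the path and an S8-N3 distance of 1.77 Å. Next, how far has each bond come? By bond order is meant the Wiberg bond order in the IAO basis, by charge the IAO charge, at B3LYP-D3(BJ)/def2-SVP. C4-C2 has made 37% of its change in bond order at the transition state, and S8-N3 has made 22% of its change in bond order. As for the sequence, along the path C4-C2 changes before S8-N3. Is there a stop along the way? The path has a single stage. Where does the saddle point sit on the path? The two forming bonds have made 29% of their change in bond order on average at the transition state, and the saddle point is early.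

For the flow of electrons, the frontier orbitals of the two partners come in here: the gap from the HOMO of partner B to the LUMO of partner A at B3LYP-D3(BJ)/def2-SVP, 4.5 eV, is smaller than the gap from the HOMO of partner A to the LUMO of partner B at B3LYP-D3(BJ)/def2-SVP, 5.9 eV.

Now the energies: the level is M06-2X/def2-TZVP//B3LYP-D3(BJ)/def2-SVP in the gas phase and the energies are given in electronic energy, unless something else is named; a barrier is counted from the separated molecules. How high is the step? The calculation gives a barrier in electronic energy above the separated molecules at M06-2X/def2-TZVP//B3LYP-D3(BJ)/def2-SVP in the gas phase that comes to 11.8 kcal/mol. What does the bending cost? The electronic distortion energy of partner B at B3LYP-D3(BJ)/def2-SVP in the gas phase, 7.0 kcal/mol, is smaller than that of partner A, 15.7 kcal/mol. Against that stands an electronic interaction energy of -19.4 kcal/mol between the two distorted partners at the transition state at B3LYP-D3(BJ)/def2-SVP in the gas phase. And where does the step end? It ends with a -40.0 kcal/mol reaction energy in electronic energy between the separate, relaxed molecules of the two sides at M06-2X/def2-TZVP//B3LYP-D3(BJ)/def2-SVP in the gas phase.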